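Question: for the step `N/[C:4](CC=[C:1]=[CH2:6])=[CH:2]\[CH3:3]>>N[C:4]1([CH:2]=[CH2:3])CC=[C:1]1[CH3:6]`, what would a reader of the structures alone say about the barrier and the transition state, and what does the calculation give?

The forecaster thought at once of an intramolecular ene reaction. It pictured the enamine part as the ene and the allene part as the enophile. What anyone can read off the drawing is this. In the reactant `[CH2:6]=[C:1]=CC/[C:4](N)=[CH:2]/[CH3:3]` the methyl carbon C3 carries H3 and is attached to C2. C2 is doubly bonded to C4, and C4 bears the amino group. A methylene group and a methine carbon link C4 to C1, the middle carbon of the allene, and C6 is the allene's methylene end. On the way to the product `[CH2:3]=[CH:2][C:4]1(N)CC=[C:1]1[CH3:6]` the bond C3-H3 breaks. The bond C6-H3 forms, and so does C4-C1. The bond C3-C2 rises to a double bond, while C4-C2 drops to a single bond and C6-C1 drops to a single bond. The product holds a ring of four atoms, with a vinyl group and the amino group both on C4 and a methyl group on C1.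

The forecaster mistakenly reasoned that the amino group would make C4 the nucleophilic end of the enamine, which is in fact C2, and on that premise expected the group to help the new carbon-carbon bond. It also argued that the conjugation of the nitrogen lone pair with the double bond would be given up along the way. The forecaster thought that the change of the cumulated double bond into an ordinary one would be a gain, but that the closing of a small ring would cost energy on the path. It expected the approach to be tight and awkward for the hydrogen transfer. From all this the forecaster concluded that the barrier should lie above that of an ordinary thermal ene reaction. The forecaster judged that the reaction should be close to thermoneutral, so that the transition state should be central. It expected C6-H3 to be partly made there, and it expected C4-C1 to be shorter than in an ene reaction that closes no small ring, because the ring would force the atoms together.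

Now the calculation, starting with the geometry. At the saddle point the reacting atoms H3, C3, C2, C4, C1 and C6 form a ring of six atoms. The bond that takes up the hydrogen appears in the optimised structure as C6-H3 measuring 1.38 Å at the transition state, against C6-H3 measuring 1.10 Å at the product end of the path. On this length, the blind forecast of 1.40 Å for C6-H3 at the transition state came out 0.02 Å too long, which counts as a hit. The bond that gives the hydrogen away is found as C3-H3 measuring 1.50 Å, against C3-H3 measuring 1.11 Å at the reactant end of the path. The ring-closing contact comes out as C4-C1 measuring 2.11 Å at the transition state, and it ends as C4-C1 measuring 1.55 Å at the product end of the path. The blind forecast of 2.05 Å for C4-C1 at the transition state came out 0.06 Å too short, which counts as a hit.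

How far have the bonds come at that point? A word on the terms: by bond order is meant the Wiberg bond order in the IAO basis, by charge the IAO charge, at B3LYP-D3(BJ)/def2-SVP. For the two bonds to hydrogen, C6-H3 has covered 54% of the way to its product bond order at the transition state, and C3-H3 has covered 58% of the way to its product bond order. For the carbon-carbon bond, C4-C1 has covered 38% of the way to its product bond order. Over all three, the three forming and breaking bonds have made 50% of their change in bond order on average. As to where the saddle point lies on the path, the blind forecast that the transition state would be central holds: this is a central transition state.

The energies remain, and the convention for them is the following: unless something else is named, an energy here is an electronic energy at M06-2X/def2-TZVP on geometries from B3LYP-D3(BJ)/def2-SVP in the gas phase, and a barrier is counted from the minimum at the reactant end of the path. The two ends of the path are connected by a reaction energy of 0.1 kcal/mol in electronic energy between the minima at the two ends of the path at M06-2X/def2-TZVP//B3LYP-D3(BJ)/def2-SVP in the gas phase. The geometry level itself yields a barrier in electronic energy above the minimum at the reactant end of the path at B3LYP-D3(BJ)/def2-SVP in the gas phase that comes to 48.4 kcal/mol. A second functional puts in its place a barrier in electronic energy above the minimum at the reactant end of the path at ωB97M-V/def2-TZVP//B3LYP-D3(BJ)/def2-SVP in the gas phase that comes to 53.6 kcal/mol. The climb from `C=C=CC/C(N)=C/C` to the saddle point is then a barrier in electronic energy above the minimum at the reactant end of the path at M06-2X/def2-TZVP//B3LYP-D3(BJ)/def2-SVP in the gas phase that comes to 53.9 kcal/mol. For the height of the climb, the blind forecast of 40.0 kcal/mol for the barrier in electronic energy above the minimum at the reactant end of the path at M06-2X/def2-TZVP//B3LYP-D3(BJ)/def2-SVP in the gas phase came out 13.9 kcal/mol too low.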